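We begin with what sits on the reacting atoms. In `C=C[C:5]#[N+:6][O-:9]` a vinyl group stands on C5, and C5 is triple-bonded to N6, which carries O9, with a positive formal charge on N6 and a negative one on O9. In `CN(C)[C:7]#[C:3]C` a dimethylamino group stands on C7 and a methyl group on C3, at the two ends of the triple bond. On the board, the whole step is `C=C[C:5]#[N+:6][O-:9].CN(C)[C:7]#[C:3]C>>C=C[c:5]1[n:6][o:9][c:3](C)[c:7]1N(C)C`.

As drawn, from left to right, this step is a 1,3-dipolar cycloaddition of a nitrile oxide to an alkyne.

Two bonds form, C5-C7 and O9-C3. The product carries a ring of five atoms: C5, N6, O9, C3 and C7. At the saddle point the reacting atoms form a ring of five atoms as well.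

We have the saddle point and the minima on both sides optimised at B3LYP-D3(BJ)/def2-SVP in the gas phase, and every other level is a single point on those geometries. So what do we want to know? How high is the barrier at each level, and how far do the numbers lie apart for this one saddle point?

Energies are given in electronic energy at B3LYP-D3(BJ)/def2-SVP in the gas phase and a barrier is counted from the complex of the two partners, unless something else is named. The geometry's own level gives a barrier that comes to 24.5 kcal/mol in electronic energy above the complex of the two partners at B3LYP-D3(BJ)/def2-SVP in the gas phase. We take the other levels by name, starting with the same basis set, where the calculation has a barrier that comes to 26.4 kcal/mol in electronic energy above the complex of the two partners at B3LYP/def2-SVP//B3LYP-D3(BJ)/def2-SVP in the gas phase. With another basis set there stands a barrier that comes to 22.5 kcal/mol in electronic energy above the complex of the two partners at B3LYP-D3(BJ)/6-31G(d)//B3LYP-D3(BJ)/def2-SVP in the gas phase. The remaining single point carries a barrier that comes to 29.4 kcal/mol in electronic energy above the complex of the two partners at M06-2X/6-311+G(d,p)//B3LYP-D3(BJ)/def2-SVP in the gas phase.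

Now the two ends of the path: what separates the minima at each level? The geometry's own level has a -71.2 kcal/mol reaction energy in electronic energy between the minima at the two ends of the path at B3LYP-D3(BJ)/def2-SVP in the gas phase. The first single point has a -68.9 kcal/mol reaction energy in electronic energy between the minima at the two ends of the path at B3LYP/def2-SVP//B3LYP-D3(BJ)/def2-SVP in the gas phase. The next one gives a -75.0 kcal/mol reaction energy in electronic energy between the minima at the two ends of the path at B3LYP-D3(BJ)/6-31G(d)//B3LYP-D3(BJ)/def2-SVP in the gas phase. The remaining one gives a -73.8 kcal/mol reaction energy in electronic energy between the minima at the two ends of the path at M06-2X/6-311+G(d,p)//B3LYP-D3(BJ)/def2-SVP in the gas phase.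

We return to the barrier and set each single point against the geometry's own level, in the same order. Taking the same basis set again, with B3LYP-D3(BJ)/def2-SVP as the reference, B3LYP/def2-SVP//B3LYP-D3(BJ)/def2-SVP gives a barrier, counted from the complex of the two partners, that is 1.9 kcal/mol higher, in electronic energy in the gas phase. For the other basis set, with B3LYP-D3(BJ)/def2-SVP as the reference, B3LYP-D3(BJ)/6-31G(d)//B3LYP-D3(BJ)/def2-SVP gives a barrier, counted from the complex of the two partners, that is 2.0 kcal/mol lower, in electronic energy in the gas phase. And for the remaining single point, with B3LYP-D3(BJ)/def2-SVP as the reference, M06-2X/6-311+G(d,p)//B3LYP-D3(BJ)/def2-SVP gives a barrier, counted from the complex of the two partners, that is 4.9 kcal/mol higher, in electronic energy in the gas phase.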